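Look at the reacting atoms in this reaction as drawn: `COC(C[C:2]#[CH:9])OC.C[S:7][OH:3]>>COC(C/[CH:2]=[CH:9]/[S@:7](C)=[O:3])OC`. What sits on them? C9 is the end of a triple bond and carries one hydrogen; C2, its partner in that bond, carries a methylene group, and that methylene leads on to a carbon with two methoxy groups. As drawn, from left to right, this step is a syn addition of a sulfenic acid to an alkyne over five centres, giving the vinyl sulfoxide. What do you have on each side? On the left stand two molecules: the terminal alkyne, and the sulfenic acid, in which S7 carries a methyl group and O3, and O3 carries H3. On the right stands one molecule, the vinyl sulfoxide. Which bonds are new? C2-H3 forms, and C9-S7 forms. Which bond is gone? O3-H3 breaks, and H3 passes from O3 to C2. C2-C9, a triple bond on the left, is drawn as a double bond on the right. What do you find at these atoms on the product side? C2 carries the former H3 and the methylene group, and C9 carries its own hydrogen and S7. S7 carries the methyl group, C9 and O3, and O3 is drawn doubly bonded to it. The sulfur is drawn as a stereocentre. All energies are electronic energies in the gas phase; by reaction energy is meant the difference between the separate, relaxed molecules of the two sides; the geometries come from B3LYP-D3(BJ)/def2-SVP and stay the same at both levels. For this step the calculation gives a reaction energy of -26.8 kcal/mol at B3LYP-D3(BJ)/def2-SVP and of -32.7 kcal/mol at B3LYP-D3(BJ)/def2-TZVP: the reaction energy shifts by -5.9 kcal/mol. For this class (289 counted steps), shifts run from -6.6 kcal/mol to -4.5 kcal/mol in eight cases of ten, with a median of -5.9 kcal/mol; among those counted, this step lies inside that span. Given a further step of the class, take 5.9 kcal/mol off its reaction energy at B3LYP-D3(BJ)/def2-SVP to estimate the one at B3LYP-D3(BJ)/def2-TZVP, give or take 1.4 kcal/mol, as far as that span reaches from the median; the margin is on the shift between the two levels alone, not on how accurate either level is. Worked on this step, -26.8 kcal/mol less 5.9 kcal/mol makes -32.7 kcal/mol: the value at B3LYP-D3(BJ)/def2-TZVP, to the tenth.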